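Student: When somebody quotes the barrier for pyridine attacking propargyl bromide, which number do they mean?

Tutor: Start with the drawing, `c1cc[n:2]cc1.C#C[CH2:7][Br:8]>>C#C[CH2:7][n+:2]1ccccc1.[Br-:8]`. N2 is the nitrogen of a six-membered ring and carries no substituent. C7 is a methylene carbon; on one side it bears Br8, on the other an ethynyl group. The N2-C7 bond forms, and the C7-Br8 bond breaks. Two neutral molecules go in, a cation `C#CC[n+]1ccccc1` and an anion `[Br-]` come out.

From the structures alone, the forecaster reasoned that the triple bond beside the reacting carbon should spread out the charge that builds up at the saddle point. It reasoned that this slim group should leave the approach of the nitrogen open. The forecaster judged bromide a good leaving group and the ring nitrogen a middling nucleophile with a freely available lone pair, so it expected a climb below that of a plain primary alkyl bromide with an amine. For the reaction energy the forecaster argued that the polar medium should carry both ions, and that a strong new bond should be bought with a weaker one; it expected energy to be released.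

Now a convention is needed: energies are given in electronic energy at ωB97M-V/def2-TZVP//B3LYP-D3(BJ)/ma-def2-SVP (no p functions on hydrogen) in a conductor-like polarizable continuum model of acetonitrile, unless something else is named, and a barrier is counted from the separated molecules; the geometries were optimised in that medium too. In that convention the saddle point has a barrier in electronic energy above the separated molecules at ωB97M-V/def2-TZVP//B3LYP-D3(BJ)/ma-def2-SVP (no p functions on hydrogen) in a conductor-like polarizable continuum model of acetonitrile that comes to 15.6 kcal/mol. The blind forecast of 18.0 kcal/mol for the barrier in electronic energy above the separated molecules at ωB97M-V/def2-TZVP//B3LYP-D3(BJ)/ma-def2-SVP (no p functions on hydrogen) in a conductor-like polarizable continuum model of acetonitrile lies 2.4 kcal/mol over the calculated value. Across the whole step the calculation finds a reaction energy of -15.7 kcal/mol in electronic energy between the separate, relaxed molecules of the two sides at ωB97M-V/def2-TZVP//B3LYP-D3(BJ)/ma-def2-SVP (no p functions on hydrogen) in a conductor-like polarizable continuum model of acetonitrile. On the energy balance, the blind forecast of -10.0 kcal/mol for the reaction energy in electronic energy between the separate, relaxed molecules of the two sides at ωB97M-V/def2-TZVP//B3LYP-D3(BJ)/ma-def2-SVP (no p functions on hydrogen) in a conductor-like polarizable continuum model of acetonitrile lies 5.7 kcal/mol over the calculated value.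

The same saddle point can be quoted in other kinds of energy. With vibrations in their ground state included, going from electronic energy to electronic energy with zero-point energy at B3LYP-D3(BJ)/ma-def2-SVP (no p functions on hydrogen) in a conductor-like polarizable continuum model of acetonitrile moves the barrier, counted from the separated molecules, by 0.4 kcal/mol, which counts as about the same. Going from electronic energy to enthalpy at B3LYP-D3(BJ)/ma-def2-SVP (no p functions on hydrogen) in a conductor-like polarizable continuum model of acetonitrile moves the barrier, counted from the separated molecules, by 0.6 kcal/mol, which counts as about the same. Free energy is another matter: going from electronic energy to free energy (harmonic, 1 atm) at B3LYP-D3(BJ)/ma-def2-SVP (no p functions on hydrogen) in a conductor-like polarizable continuum model of acetonitrile raises the barrier, counted from the separated molecules, by 10.7 kcal/mol. The treatment of low modes after Grimme lets each vibration's entropy lie between that of a harmonic oscillator and that of a free rotor, closer to the rotor the softer the vibration is, while zero-point energy and enthalpy stay harmonic. With it, and with the standard state changed as well, the step shows a barrier in free energy (low modes after Grimme, 1 M) above the separated molecules at ωB97M-V/def2-TZVP//B3LYP-D3(BJ)/ma-def2-SVP (no p functions on hydrogen) in a conductor-like polarizable continuum model of acetonitrile that comes to 25.6 kcal/mol.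

Then comes the starting point of the count. The two partners can form a complex, and from there one obtains a barrier in electronic energy above the complex of the two partners at ωB97M-V/def2-TZVP//B3LYP-D3(BJ)/ma-def2-SVP (no p functions on hydrogen) in a conductor-like polarizable continuum model of acetonitrile that comes to 17.2 kcal/mol. In the corrected free energy, that same zero yields a barrier in free energy (low modes after Grimme, 1 M) above the complex of the two partners at ωB97M-V/def2-TZVP//B3LYP-D3(BJ)/ma-def2-SVP (no p functions on hydrogen) in a conductor-like polarizable continuum model of acetonitrile that comes to 18.8 kcal/mol. At the level of the geometries, counted from the complex of the two partners the barrier in electronic energy at B3LYP-D3(BJ)/ma-def2-SVP (no p functions on hydrogen) in a conductor-like polarizable continuum model of acetonitrile is 2.0 kcal/mol higher than counted from the separated molecules. One caution: in a basis of this size each partner borrows the other's basis functions once the two are close, which lowers the complex and the transition state by a few kcal/mol against the separated molecules (basis-set superposition).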